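What sits on the reacting atoms? The reaction as drawn is `c1ccc2sc(nc2c1)N1CCN(C[CH:1]=[CH2:9])CC1.c1cc(F)ccc1[C:3]#[N+:4][O-:8]>>c1ccc2sc(nc2c1)N1CCN(CC1)C[C@@H:1]1[O:8][N:4]=[C:3]([CH2:9]1)c1ccc(F)cc1`. The methylene end C9 of the alkene carries only hydrogens. Its neighbour C1 carries one hydrogen and a methylene arm to a piperazine nitrogen, and the other piperazine nitrogen bears the benzothiazole ring system. In the fluorophenyl nitrile oxide, C3 carries the para-fluorophenyl ring, and N4 links C3 to O8.

What has to change? In the product, C9-C3 and C1-O8 are new bonds. C9-C1 becomes single, and C3-N4, triple as drawn, is double there. The drawing shows a cycloaddition of a nitrile oxide to a terminal alkene.

What could one say from the drawing? The forecaster was given the drawings, the bonds that change, the method and the questions, but no number. The forecaster judged the alkene to be essentially unactivated, and it thought the benzothiazole and piperazine units too remote to act on the reacting carbons. It judged that the fluorine would have little effect. It reasoned that the dipole must bend at C3 and at N4, and it expected that cost to be only partly repaid by bond formation. It argued that the large substrate could bind the nitrile oxide, and it expected part of that binding to be lost at the transition state. C9-C3 should be the shorter forming bond at the saddle point. The forecaster reasoned that C1-O8 would be longer because oxygen's contribution would be weaker and C1 carried the substituent. Energies and coordinates rest on a neural network potential, OrbMol v2. The potential mimics ωB97M-V/def2-TZVPD. Geometries and energies both carry a correction from a small network trained on like steps at the potential's target DFT level.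

Those are only arguments, so what do the distances at the saddle point say? The calculation places the forming bonds at 2.18 Å for C9-C3 and 2.28 Å for C1-O8 at the transition state. For the carbon-carbon distance, the guess of 2.25 Å for C9-C3 turned out 0.07 Å too long. The forecast of 2.40 Å for C1-O8 ended up 0.12 Å too long.

Distances alone leave open how much bonding exists at that point. Charges and Wiberg bond orders were taken from GFN2-xTB. The new bonds show a bond order of 0.26 for C9-C3 in the transition state and a bond order of 0.18 for C1-O8. The bonds present in the reactants show a bond order of 1.69 for C9-C1, a bond order of 2.05 for C3-N4 and a bond order of 1.38 for N4-O8.

Which partner gives electrons? The substrate has given up electron density at the transition state, and the fluorophenyl nitrile oxide has taken up electron density at the saddle point.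

How large is the barrier? The zero is the partners' complex, in gas-phase electronic energy. The climb comes out as a barrier of 22.5 kcal/mol. The blind forecast of 17.0 kcal/mol for the barrier turned out 5.5 kcal/mol too low. The barrier starts from one conformer and arrangement of the partners, and a lower one is not ruled out.

One question remains: where does the step end? The calculation places it at a -39.2 kcal/mol reaction energy from the first minimum to the last.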